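What happens when this pyrone meets this alkyne, and how much room do I leave on its barrier?

Look at what sits on and next to the reacting atoms as drawn: `O=c1o[cH:2][cH:8][cH:1][cH:5]1.COC(=O)[C:3]#[C:9]C(F)(F)F>>COC(=O)[C:3]1=[C:9](C(F)(F)F)[C@H:5]2C(=O)O[C@@H:2]1[CH:8]=[CH:1]2`. As drawn, from left to right, this step is a Diels-Alder reaction of a 2-pyrone with an alkyne.

Take the pyrone. Its ring has six members: the ring oxygen, the carbonyl carbon with its double-bonded oxygen, and four carbons with one hydrogen each. C2 bears a hydrogen and is bonded to the ring oxygen. C5 bears a hydrogen and is bonded to the carbonyl carbon. C8 and C1 lie between them, each with its hydrogen: C8 is the neighbour of C2, and C1 the neighbour of C5. Read with alternating bonds, C8-C2 and C5-C1 are the carbon-carbon double bonds of the ring, and C1-C8 is the single bond between them.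

Now the alkyne. Its triple bond joins C3 and C9, and neither carbon bears a hydrogen. C3 carries the methyl ester group, and C9 carries the trifluoromethyl group.

Between the two molecules, two bonds form. C5-C9 joins the carbonyl side of the pyrone to the carbon with the trifluoromethyl group, and C2-C3 joins the oxygen side to the carbon with the ester group. In the same step, C8-C2 and C5-C1 each drop to a single bond, C1-C8 rises to a double bond, and C9-C3 drops to a double bond.

The product is a bridged bicycle. C2 and C5 are its bridgeheads, each with its hydrogen, and three bridges link them: C8 and C1, C3 and C9, and the carbonyl carbon with the ring oxygen.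

The geometries come from B3LYP-D3(BJ)/def2-SVP; the barriers, electronic energies in the gas phase, count from the separated molecules. This step's barrier reads 11.8 kcal/mol at B3LYP-D3(BJ)/def2-SVP and 16.2 kcal/mol at ωB97M-V/def2-TZVP, a move by +4.4 kcal/mol. Over 163 steps of the class, computed alike, that change has a median of +4.7 kcal/mol; its middle eight tenths run from +4.0 kcal/mol to +7.1 kcal/mol: this step lies inside that span. The barrier at B3LYP-D3(BJ)/def2-SVP with the class's median added came within 2.4 kcal/mol of the barrier at ωB97M-V/def2-TZVP in eight of ten or more of these steps: allow for as much on a next step of the class. For this step too the sum came within the allowance: 16.5 kcal/mol, 0.3 kcal/mol from its barrier at ωB97M-V/def2-TZVP; taken as it is, the barrier at B3LYP-D3(BJ)/def2-SVP misses that at ωB97M-V/def2-TZVP by 4.4 kcal/mol; this step is itself among the 163 steps counted.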